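`C/[CH:3]=[CH:2]/[CH:5]=[CH:6]/Cl.C[CH:1]=[O:8]>>C[C@@H:3]1[CH:2]=[CH:5][C@H:6](Cl)[O:8][C@@H:1]1C`

`CO/[CH:6]=[CH:5]/[CH:2]=[CH:3]/C.C[CH:1]=[O:8]>>CO[C@@H:6]1[CH:5]=[CH:2][C@H:3](C)[C@H:1](C)[O:8]1`

Taken from left to right as drawn, the one reaction is a hetero-Diels-Alder reaction of a diene with a heterodienophile and so is the other.

The single change between the two structures is the group on C6: a chlorine atom in the chloro member, and a methoxy group, bound through its oxygen, in the methoxy member. On the left-hand side of each reaction stand two molecules. One is a five-carbon chain with double bonds between C3 and C2 and between C5 and C6, with a methyl group on C3 and the changed group on C6. The other is acetaldehyde, whose carbon C1 is double-bonded to O8. On the right-hand side of each reaction stands one molecule, a six-membered ring of C3, C2, C5, C6, O8 and C1. Two new bonds close that ring: C3-C1 and C6-O8 form. C2-C5 rises to a double bond. C3-C2, C5-C6 and C1-O8 each drop to a single bond. No bond is lost altogether. The changed group sits directly on an atom whose bonds change, on both sides. On the left-hand side, C6 is the end carbon of the diene. On the right-hand side, C6 is the ring carbon bonded to O8.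

Which member has the lower, that is the more negative, reaction energy is said only for differences above 1.0 kcal/mol; the level B3LYP-D3(BJ)/def2-SVP and electronic energy are common to the four reaction energies; in the solvent model no structure is relaxed again: reactants and products stand as optimised in the gas phase; either member's reaction energy is a difference between the separate, relaxed molecules of the two sides: right-hand side less left-hand side.

The reaction energies in the gas phase are -27.2 kcal/mol (the chloro member) and -24.6 kcal/mol (the methoxy member); the chloro member's reaction energy is the lower of the two, by 2.6 kcal/mol.

In a conductor-like polarizable continuum model of acetonitrile, -25.1 kcal/mol is computed as the reaction energy of the chloro member, -21.1 kcal/mol as that of the methoxy member, so that the chloro member lies 4.0 kcal/mol lower.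

Run the methoxy member's reaction forwards and the chloro member's backwards, on paper: the energy of that exchange is the methoxy member's reaction energy less the chloro member's.

Putting the conductor-like model of acetonitrile in place of the gas phase shifts the chloro member's reaction energy by +2.1 kcal/mol and the methoxy member's by +3.5 kcal/mol; that takes the difference from +2.6 kcal/mol to +4.0 kcal/mol: a change of 1.4 kcal/mol.

For 479 pairs from 470 reactions of the class, a reaction energy shifts by 2.1 kcal/mol in the median, a difference by 0.6 kcal/mol (sizes only); eight in ten differences change by 1.3 kcal/mol at most; 337 pairs can be ranked in the gas phase, and in the conductor-like model of acetonitrile the ranking is unchanged in 318, reversed in 1 and lost, as too close, in 18; that count includes this pair.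

If the pair is a new one of this class, take the difference in the conductor-like model of acetonitrile to be its value in the gas phase: within 1.3 kcal/mol of that value eight times out of ten; the ranking is kept in 318 of 337 ranked pairs; the 0.6 kcal/mol of a difference compares with 2.1 kcal/mol for a reaction energy on its own: at least double; the 1.3 kcal/mol reflects how the differences scatter, not how accurate the continuum model is.

This pair: a change of 1.4 kcal/mol in the difference, outside the 1.3 kcal/mol that covers eight pairs in ten; the chloro member stays the lower member, in the gas phase and in the conductor-like model of acetonitrile.

How often such an estimate holds was counted on some computed cases of the class; for further cases it may hold less often.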